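`C[C:3](C)=[S+:7][O-:5].CC/[CH:4]=[CH:1]/C=O>>CC[C@H:4]1[C:3](C)(C)[S:7][O:5][C@@H:1]1C=O`

`C[C:3](C)=[S+:7][O-:5].O=C/[CH:1]=[CH:4]/C(F)(F)F>>C[C:3]1(C)[S:7][O:5][C@H:1](C=O)[C@H:4]1C(F)(F)F`

As drawn, from left to right, either reaction is a 1,3-dipolar cycloaddition of a sulfine (a thiocarbonyl oxide) to an alkene.

In the ethyl member and the trifluoromethyl member alike, the sulfine is the same molecule, `C[C:3](C)=[S+:7][O-:5]`: C3 carries two methyl groups and is double-bonded to S7, which bears the formal positive charge, and S7 is singly bonded to O5, which bears the formal negative charge. Each alkene partner is an unsaturated aldehyde: C1 carries the formyl group and is double-bonded to C4. Two new bonds form in both reactions: C3-C4 joins the carbon end of the dipole to the alkene, and O5-C1 joins its oxygen end to the formyl-bearing carbon. No bond breaks as drawn; C3-S7 drops to a single bond, and C4-C1 drops to a single bond. The group that is changed sits on C4, an atom that gains a bond: it is an ethyl group in the ethyl member and a trifluoromethyl group in the trifluoromethyl member. Each product is a saturated five-membered ring of C3, C4, C1, O5 and S7, with neutral S7 bonded to C3 and O5. The ring carries the two methyl groups on C3, the formyl group on C1 and the changed group on C4.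

The two barriers have the same kind of zero: the separated molecules; both levels use one set of geometries, optimised at B3LYP-D3(BJ)/def2-SVP; the barriers are given in electronic energy, in the gas phase; a gap is called only where it is larger than 1.0 kcal/mol. The ethyl member comes to a barrier of 23.6 kcal/mol at B3LYP/def2-SVP, the trifluoromethyl member to one of 18.1 kcal/mol; the trifluoromethyl member's is the lower by 5.5 kcal/mol. The ethyl member's barrier stands at 12.3 kcal/mol and the trifluoromethyl member's at 6.9 kcal/mol at B3LYP-D3(BJ)/def2-SVP; between the two lies a gap of 5.4 kcal/mol, the trifluoromethyl member being the lower. The change from B3LYP/def2-SVP to B3LYP-D3(BJ)/def2-SVP moves the ethyl member's barrier by -11.3 kcal/mol and the trifluoromethyl member's by -11.2 kcal/mol; with its sign, as the trifluoromethyl member's barrier less the ethyl member's, the gap reads -5.5 kcal/mol and then -5.4 kcal/mol: a move of 0.1 kcal/mol. With 436 pairs of 356 reactions of this class counted, by size, the median move is 10.2 kcal/mol for a barrier and 0.6 kcal/mol for a gap, and eight gaps of ten move by 1.1 kcal/mol or less; counted over the 280 pairs whose gap is called at B3LYP/def2-SVP: the same order at B3LYP-D3(BJ)/def2-SVP in 250, the other order in none, too close to call in 30; the count takes in this pair too. Should a further pair of this class come up, what the gap is at B3LYP/def2-SVP serves as the estimate at B3LYP-D3(BJ)/def2-SVP, and eight of ten stay within 1.1 kcal/mol of that; a barrier by itself moves by 10.2 kcal/mol in the median, at least twice as far as a gap (0.6 kcal/mol); these numbers leave aside how near either level comes to the truth. This pair's own move of the gap, 0.1 kcal/mol, lies within the 1.1 kcal/mol that covers eight cases of ten; the trifluoromethyl member has the lower barrier at B3LYP/def2-SVP and at B3LYP-D3(BJ)/def2-SVP alike: the order holds.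

How often such an estimate holds was counted on some computed cases of the class; for further cases it may hold less often.

The def2-SVP basis is too small for the bonds of oxidised sulfur. The barriers are better taken from ωB97M-V/def2-TZVP, which on the same geometries gives 24.4 kcal/mol for the ethyl member and 19.7 kcal/mol for the trifluoromethyl member.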